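Trace the reaction `C/[CH:5]=[CH:7]/[CH2:2][SiH2:1]C1CCCC1>>C[C@H:5]([CH:7]=[CH2:2])[SiH2:1]C1CCCC1` along its path from the reactant end to the product end, and say where the transition state lies and how high the barrier is.

At the reactant end stands `C/[CH:5]=[CH:7]/[CH2:2][SiH2:1]C1CCCC1`, with every bond as drawn. Si1 carries two hydrogens, a cyclopentyl ring of five carbons and the methylene carbon C2. C2 is joined to C7, C7 is double-bonded to C5, and C5 carries a methyl group, drawn trans to C2 across that double bond. On the other side of the arrow stands `C[C@H:5]([CH:7]=[CH2:2])[SiH2:1]C1CCCC1`. There Si1 sits on C5, C5 still carries the methyl group, and C7 is double-bonded to C2, now a methylene end. C5 is drawn there as a stereocentre, with hydrogen, methyl, silyl and vinyl groups around it. Si1 keeps its two hydrogens and its cyclopentyl ring on both sides, so the drawn change is confined to Si1 and the three carbons C2, C7 and C5. Si1-C2 breaks and Si1-C5 forms. C7-C5 drops to a single bond and C2-C7 rises to a double bond. The step drawn here, read from left to right, is a 1,3-silyl shift of an allylsilane.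

To follow the energy, note that unless something else is named, an energy here is an electronic energy at B3LYP-D3(BJ)/def2-SVP in the gas phase, and a barrier is counted from the minimum at the reactant end of the path. Likewise, charges are IAO charges and bond orders are Wiberg bond orders in the IAO basis.

How far does Si1 stand from C5 and from C2 on the climb? At 24% of the stretch of the path in which the bonds change the electronic energy at B3LYP-D3(BJ)/def2-SVP in the gas phase is 38.2 kcal/mol above the minimum at the reactant end of the path, with Si1-C5 at 2.58 Å (bond order 0.08), Si1-C2 at 2.03 Å (0.64). C7 stays bonded to both C2 and C5 in the drawings on either side.

Where on this stretch does the transition state lie? The transition state lies at 51% of the stretch of the path in which the bonds change. How far have the bond changes come at that point? Judged by how far the bond changes have come at the transition state, 51% on average (under 40% early, over 60% late), the transition state is central; the per cent of the stretch says where it lies on the way, which is another measure. The path runs in one stage.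

How high is the barrier at the transition state? The calculation finds a barrier of 48.9 kcal/mol in electronic energy above the minimum at the reactant end of the path at B3LYP-D3(BJ)/def2-SVP in the gas phase. Beside it stands a barrier of 46.3 kcal/mol in electronic energy above the minimum at the reactant end of the path at ωB97M-V/def2-TZVP//B3LYP-D3(BJ)/def2-SVP in the gas phase.

And how do the distances from Si1 to C5 and to C2 stand on the other side of the transition state? At 75% of the stretch of the path in which the bonds change the electronic energy at B3LYP-D3(BJ)/def2-SVP in the gas phase is 39.5 kcal/mol above the minimum at the reactant end of the path, with Si1-C5 at 2.09 Å (bond order 0.60), Si1-C2 at 2.59 Å (0.09). At 75% of that stretch the path is not yet at its end: the energy there lies 35.8 kcal/mol above the minimum at the product end of the path. Across the whole path comes a reaction energy in electronic energy between the minima at the two ends of the path at B3LYP-D3(BJ)/def2-SVP in the gas phase that comes to 3.7 kcal/mol.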